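Both paths start from the same two bottles, `CCCC#[N+][S-]` and the alkene `C=C(C)C`, and both end in a five-membered ring built from three atoms of the first molecule and two of the second. With labels on, the partners are `CCC[C:5]#[N+:7][S-:9]` and `C[C:8](C)=[CH2:6]`. The reacting chain runs C5, N7, S9, with a propyl group on C5 that takes no part in any bond change. The alkene has a bare methylene end at C6 and carries two methyl groups on C8. Whatever the orientation, the triple bond C5-N7 is drawn as a double bond in the product, and the alkene bond C8-C6 drops to a single bond.

For a chemist holding these two reagents, the fork is the plain regiochemistry question: which end of the alkene meets which end of the chain? One way is `CCC[C:5]#[N+:7][S-:9].C[C:8](C)=[CH2:6]>>CCC[C:5]1=[N:7][S:9][CH2:6][C:8]1(C)C`. Here C5-C8 and S9-C6 form, giving `CCCC1=NSCC1(C)C`. The other way turns the alkene round, `CCC[C:5]#[N+:7][S-:9].C[C:8](C)=[CH2:6]>>CCC[C:5]1=[N:7][S:9][C:8](C)(C)[CH2:6]1`. Here C5-C6 and S9-C8 form, giving `CCC[C:5]1=[N:7][S:9][C:8](C)(C)[CH2:6]1`. The two rings differ only in where the pair of methyl groups stands: beside C5 in one, beside S9 in the other. Call these the substituted carbon at carbon path and the substituted carbon at sulfur path.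

Three things are open. How far has each new bond come at the transition state, and do the two bonds of a path keep pace? Which orientation has the lower barrier, and by how much? Does one ring product lie below the other?

To track the new bonds, note that the bond orders are of Wiberg's kind, in the IAO basis, at B3LYP-D3(BJ)/def2-SVP. Take the alkene in the first orientation. C5-C8 has covered 29% of the way to its product bond order at the transition state of the substituted carbon at carbon path, and S9-C6 has covered 29% of the way to its product bond order. Set side by side, S9-C6 and C5-C8 are about equally far along at the transition state of the substituted carbon at carbon path. Now the alkene turned round. C5-C6 has covered 30% of the way to its product bond order at the transition state of the substituted carbon at sulfur path, and S9-C8 has covered 23% of the way to its product bond order.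

Next comes the height of each saddle point. Unless something else is named, an energy here is an electronic energy at ωB97M-V/def2-TZVP on geometries from B3LYP-D3(BJ)/def2-SVP in the gas phase, and a barrier is counted from the separated molecules. Setting the two orientations against each other, going from the substituted carbon at carbon path to the substituted carbon at sulfur path lowers the barrier in electronic energy above the separated molecules at ωB97M-V/def2-TZVP//B3LYP-D3(BJ)/def2-SVP in the gas phase by 2.2 kcal/mol, from 13.6 kcal/mol to 11.4 kcal/mol. On these numbers, the substituted carbon at sulfur path is favoured over the substituted carbon at carbon path, of the paths computed.

What separates the two saddle points? Start with the pair of new bonds in each path: the synchronicity at the transition state of the substituted carbon at carbon path, 1.00, is larger than that at the transition state of the substituted carbon at sulfur path, 0.86. Then the overall progress: the mean share of their change in bond order that the two forming bonds have made at the transition state of the substituted carbon at carbon path, 29%, and that at the transition state of the substituted carbon at sulfur path, 27%, are about the same. As for the place of the saddle point along the way, the transition state is early in both paths.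

Where do the two ring products stand? The reaction energy in electronic energy between the separate, relaxed molecules of the two sides at ωB97M-V/def2-TZVP//B3LYP-D3(BJ)/def2-SVP in the gas phase on the substituted carbon at carbon path, -48.7 kcal/mol, and that on the substituted carbon at sulfur path, -49.1 kcal/mol, are about the same.

The method that built the geometries has its own pair of barriers, and the barrier in electronic energy above the separated molecules at B3LYP-D3(BJ)/def2-SVP in the gas phase on the substituted carbon at sulfur path, 6.0 kcal/mol, is lower than that on the substituted carbon at carbon path, 8.7 kcal/mol.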